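`C[n:5]1[n:3][n:1][c:8](-c2ccccc2-c2ccc(F)cc2)[n:2]1`

The bonds at stake carry the labels C8-N1, N5-N3, C8-N2 and N3-N1, and all four belong to the ring on the left of `C[n:5]1[n:3][n:1][c:8](-c2ccccc2-c2ccc(F)cc2)[n:2]1>>C[N-:5][N+:2]#[C:8]c1ccccc1-c1ccc(F)cc1.[N:3]#[N:1]`.

As drawn, from left to right, this step is a loss of dinitrogen from a 2,5-disubstituted tetrazole to a nitrile imine.

The reactant has a five-membered ring of four nitrogen atoms and one carbon atom, C8. Read around the ring, the atoms run N5, N3, N1, C8, N2 and back to N5. N5 carries a methyl group. C8 carries a benzene ring, and the ring carbon next to the point of attachment bears a second benzene ring, which has a fluorine atom at its para position. N1, N2 and N3 carry no substituent, and the reactant as drawn has no formal charge on any atom.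

Two bonds break: C8-N1 and N5-N3. These two bonds share no atom. On one side of the ring they enclose N3 and N1; on the other side they enclose C8, N2 and N5, so the ring opens at two places and falls into two pieces. The methyl group and both benzene rings stand unchanged on the two sides of the arrow.

N3 and N1 form a separate molecule of dinitrogen, with N3-N1 drawn as a triple bond. The other product is an open chain: the methyl group on N5, N5 attached to N2, and C8-N2 drawn as a triple bond, with C8 keeping its aryl substituent. N2 now bears a formal positive charge and N5 a formal negative charge.

B3LYP-D3(BJ)/def2-SVP, gas phase, for energies, geometries and harmonic frequencies alike; in this class one molecule passes through the saddle point, and both barriers count from the reactant at its lowest located minimum. The energy that vibrations keep at absolute zero, the zero-point energy, differs between starting point and saddle point: that difference is added. A correction of -3.6 kcal/mol leads from 41.9 kcal/mol in electronic energy to 38.3 kcal/mol with zero-point energy. 197 reactions counted for the class: a median correction of -3.7 kcal/mol, four in five between -3.9 kcal/mol and -3.6 kcal/mol. A margin of 0.2 kcal/mol around the electronic barrier less 3.7 kcal/mol took in at least four in five of these reactions: keep it for a further reaction. 41.9 kcal/mol less 3.7 kcal/mol leaves 38.2 kcal/mol; computed: 38.3 kcal/mol; the gap, 0.1 kcal/mol, lies inside the margin.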